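Student: When somebody quotes the barrier of this rearrangement, which number do they mean?

Tutor: Let us begin with the drawing, `Br/[CH:8]=[CH:7]/[CH2:6][O:2][CH:4]=[CH2:1]>>Br[C@H:8]([CH2:1][CH:4]=[O:2])[CH:7]=[CH2:6]`. The reactant `[CH2:1]=[CH:4][O:2][CH2:6]/[CH:7]=[CH:8]/Br` is an ether. On one side of O2 stands a vinyl group, C4 with its methylene end C1. On the other side stands the methylene C6, joined to the alkene C7-C8, and C8 carries the bromine. C1-C8 forms and O2-C6 breaks. C4-O2 rises to a double bond, which gives the aldehyde of `[CH2:6]=[CH:7][C@H:8](Br)[CH2:1][CH:4]=[O:2]`, and C6-C7 rises to a double bond as well. C1-C4 drops to a single bond, and C7-C8 drops to a single bond. The reacting atoms form a ring of six at the transition state, in a chair shape.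

Somebody who saw only these structures made an estimate. The forecaster reasoned that trading the ether linkage for a carbonyl group should release energy. It thought that moving the bromine from an alkene carbon to a saturated one would cost a part of that gain. For the barrier, the forecaster assumed a value typical of the unsubstituted parent, and it expected the bromine at the bond-forming carbon to push that value up somewhat.

Now to the energies, and a convention comes with them: the level is ωB97M-V/def2-TZVP//B3LYP-D3(BJ)/def2-SVP in the gas phase and the energies are given in electronic energy, unless something else is named; a barrier is counted from the reactant at its lowest located minimum. For the climb to the saddle point the calculation gives a barrier in electronic energy above the reactant at its lowest located minimum at ωB97M-V/def2-TZVP//B3LYP-D3(BJ)/def2-SVP in the gas phase that comes to 34.9 kcal/mol. The blind forecast of 30.0 kcal/mol for the barrier in electronic energy above the reactant at its lowest located minimum at ωB97M-V/def2-TZVP//B3LYP-D3(BJ)/def2-SVP in the gas phase was 4.9 kcal/mol too low. On the energy of the whole step: the blind forecast of -17.0 kcal/mol for the reaction energy in electronic energy between the separate, relaxed molecules of the two sides at ωB97M-V/def2-TZVP//B3LYP-D3(BJ)/def2-SVP in the gas phase was 1.2 kcal/mol too high, which counts as a hit.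

That is one way to quote it. The starting point of the count can be another one: the path itself ends in a minimum on the reactant side, and from there one finds a barrier in electronic energy above the minimum at the reactant end of the path at ωB97M-V/def2-TZVP//B3LYP-D3(BJ)/def2-SVP in the gas phase that comes to 32.6 kcal/mol.

Next, the level can be changed while the geometries stay: with the saddle point and the minima on both sides kept as optimised at B3LYP-D3(BJ)/def2-SVP, the barrier in electronic energy above the reactant at its lowest located minimum in the gas phase comes to 29.7 kcal/mol at B3LYP-D3(BJ)/def2-SVP, 35.9 kcal/mol at M06-2X/def2-TZVP, 32.6 kcal/mol at PBE0-D3(BJ)/def2-SVP, 31.0 kcal/mol at PBE0-D3(BJ)/def2-TZVP and 34.9 kcal/mol at ωB97M-V/def2-TZVP. Counted as a shift, set against B3LYP-D3(BJ)/def2-SVP, M06-2X/def2-TZVP//B3LYP-D3(BJ)/def2-SVP raises the barrier, counted from the reactant at its lowest located minimum, by 6.2 kcal/mol, both in electronic energy in the gas phase. Likewise, set against B3LYP-D3(BJ)/def2-SVP, PBE0-D3(BJ)/def2-SVP//B3LYP-D3(BJ)/def2-SVP raises the barrier, counted from the reactant at its lowest located minimum, by 2.9 kcal/mol, both in electronic energy in the gas phase, and set against B3LYP-D3(BJ)/def2-SVP, PBE0-D3(BJ)/def2-TZVP//B3LYP-D3(BJ)/def2-SVP raises the barrier, counted from the reactant at its lowest located minimum, by 1.2 kcal/mol, both in electronic energy in the gas phase.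

What remains is the medium. For the polar one, going from the gas phase to the SMD (solvation model based on density) continuum model of acetonitrile at B3LYP-D3(BJ)/def2-SVP, in electronic energy, lowers the barrier, counted from the reactant at its lowest located minimum, by 1.1 kcal/mol. For the other solvent, going from the gas phase to the SMD (solvation model based on density) continuum model of toluene at B3LYP-D3(BJ)/def2-SVP, in electronic energy, moves the barrier, counted from the reactant at its lowest located minimum, by 0.8 kcal/mol, which counts as about the same.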